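The starting molecule is an imine whose carbon carries a hydroperoxy group and a vinyl chain ending in a hydroxyl group; the product is a ketenimine joined to a carbon that holds both the hydroxyl and the hydroperoxy group.

`[H]/N=[C:2]([O:1]O)/[CH:5]=[CH:3]\O>>N=[C:2]=[CH:5][CH:3](O)[O:1]O`

In the drawing the hydroperoxy group changes its place along the chain: C3-O1 forms and C2-O1 breaks. The reacting atoms form a ring of four atoms at the transition state.

The IAO charges on the labelled atoms, at B3LYP-D3(BJ)/def2-SVP, in e, each at the reactant end of the path, at the transition state and at the product end: C3 0.09, 0.24, 0.30; C5 -0.24, -0.36, -0.30; C2 0.34, 0.31, 0.21; O1 -0.19, -0.25, -0.25.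

C5 is the middle carbon of the chain, the one with a single hydrogen that lies between the imine carbon and the carbon with the hydroxyl group. In the calculation, the largest shift toward negative charge among the labelled atoms on the way to the transition state is C5's: 0.12 e.

C3 is the chain's end carbon, already bonded to the hydroxyl oxygen and, in the product, to the hydroperoxy oxygen O1 as well. The computed charges show that among the labelled atoms C3 has become more positive by 0.15 e on the way to the transition state, more than any other.

Most of the shift in charge on the labelled atoms is done by the transition state.

Again reactant end, transition state, product end of the path: the Wiberg orders (IAO basis, at B3LYP-D3(BJ)/def2-SVP) of the bonds that change: C3-O1 0.01, 0.43, 0.94; C2-O1 0.99, 0.48, 0.01; C3-C5 1.75, 1.26, 0.97; C2-C5 1.06, 1.35, 1.78.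

O1 is the inner oxygen of the hydroperoxy group, and both bonds that are made or broken end at it. At the saddle point, the transition state has a single imaginary frequency of 523i cm-1; of the stretching of the two forming and breaking bonds in that mode C3-O1 makes up the largest share, 61%.

Added up over the changing bonds that end at one atom, the Wiberg orders at the reactant end of the path, at the transition state and at the product end come to: C5 (C3-C5 and C2-C5): 2.81, 2.61, 2.75, lowest at the transition state; C3 (C3-O1 and C3-C5): 1.76, 1.69, 1.91, at the transition state neither lowest nor highest by as much as 0.10.

For the hydroperoxy group's passage from the imine carbon to the chain's end carbon the calculation gives a 57.1 kcal/mol barrier in electronic energy above the minimum at the reactant end of the path at ωB97M-V/def2-TZVP//B3LYP-D3(BJ)/def2-SVP in the gas phase.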